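Notes to self, sulfur dioxide loss from a five-membered ring. Read `COC(=O)O[C:5]1=[CH:9][C@H:2](c2ccccc2)[S:3](=O)(=O)[CH2:1]1` around the ring: five atoms, one sulfur and four carbons. S3 carries two oxygens and stands between two carbons. C2 on one side bears a phenyl group and one hydrogen, and it is the ring's stereocentre. C1 on the other side is a methylene, with two hydrogens and no other group. Next to C1 comes C5, which bears the methyl carbonate group through an oxygen. Next to C2 comes C9, with one hydrogen. C5 and C9 share the ring's carbon-carbon double bond. Nothing carries a formal charge as drawn.

The step as drawn: `COC(=O)O[C:5]1=[CH:9][C@H:2](c2ccccc2)[S:3](=O)(=O)[CH2:1]1>>COC(=O)O[C:5](/[CH:9]=[CH:2]/c1ccccc1)=[CH2:1].O=[S:3]=O`.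

Across the arrow, S3 leaves with both its oxygens as `O=[S:3]=O`. C2-S3 breaks and C1-S3 breaks in the same step. The four carbons stay joined as a chain, and that chain needs its bonding rearranged. C2-C9 rises to a double bond, C5-C1 rises to a double bond, and C9-C5 drops to a single bond. The result is the open diene `[CH2:1]=[C:5](/[CH:9]=[CH:2]/c1ccccc1)OC(=O)OC`: the methylene end C1, then C5 with the carbonate oxygen, then C9, then C2 with the phenyl group. The two double bonds stand on either side of C9-C5, and the one at C2-C9 is drawn trans, with the phenyl group and C5 on opposite sides. C2 is no longer a stereocentre in the diene. No hydrogen changes its carbon: C1 has two at both ends of the step, C9 one and C2 one. The phenyl ring and the methyl carbonate group stay intact.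

How high is the saddle point that takes this ring to the open chain and sulfur dioxide?

Energies are electronic, at B3LYP-D3(BJ)/def2-SVP; the barrier is counted from the minimum at the reactant end of the path; each number in a solvent rests on single points at the gas-phase geometries and is set against the gas phase; 0.5 kcal/mol or less counts as about the same. The calculation finds a barrier of 15.5 kcal/mol in the gas phase for this extrusion. For acetonitrile, the conductor-like model lowers the barrier by 0.3 kcal/mol; SMD lowers it by 0.4 kcal/mol: both count as about the same as in the gas phase. For toluene, the conductor-like model lowers the barrier by 0.1 kcal/mol; SMD lowers it by 0.4 kcal/mol: both count as about the same as in the gas phase. Acetonitrile and toluene leave the barrier about where the other does, 0.2 kcal/mol apart, both in the conductor-like model. The charges are IAO charges. The labelled atoms are S3 and the ring carbons C1, C2, C5 and C9; at them C2-S3 and C1-S3 break, C2-C9 rises to a double bond, C5-C1 rises to a double bond, and C9-C5 drops to a single bond. The labelled atoms bear 0.58 e less charge, whatever its sign, at the transition state than at the reactant end of the path. Take 100 steps computed alike whose labelled atoms bear over 0.10 e less charge, signs aside, at the transition state: acetonitrile in the conductor-like model lowers the barrier in 31 of them, leaves it about the same in 35 and raises it in 34; this step is among the 35 with about the same barrier; in SMD acetonitrile leaves this step's barrier about the same. With the geometries unchanged, a better level, ωB97M-V/def2-TZVP, gives this step a gas-phase barrier of 29.2 kcal/mol.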